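What could the forecaster see, and what could it not? It saw the structures, the bonds that change, the level and the medium, and it saw no number of the calculation. The reaction as drawn is `c1c[cH:5][cH:9][c:4](c1Cl)O[C@H](c1csnn1)C(=O)NC.F[C:8](F)F>>[CH:5]1[C@H:9]([C:8](F)(F)F)[C:4](C(=CC=1)Cl)O[C@H](c1nnsc1)C(=O)NC`.

As drawn, the step is an attack of a small carbon radical at a ring carbon of a six-membered aromatic ring.

What can be read off the drawing? One bond forms, C9-C8, and none breaks. C4 bears the oxygen of the side chain, and C9 and C5 each carry a hydrogen. In the product C9 also carries the trifluoromethyl group, and C4-C9 and C9-C5 are drawn as single bonds.

What, then, would set the height of the barrier? The forecaster judged the radical highly reactive and electron-poor. It reasoned that the oxygen on C4 would enrich C9 and that spin density on C4 would gain from the oxygen lone pair. It expected part of that benefit to be felt at the transition state. The forecaster judged the chlorine and the side chain remote from C9 and thought they would only mildly offset the donation. It expected a very early transition state. Attractive dispersion and polar interaction between the radical and the large substrate should lower the barrier further, the forecaster argued. The forming C9-C8 bond should stay long at such an early transition state.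

Can any of this be tested? First it must be clear what the energies mean: gas-phase electronic energy is meant, measured from the separated molecules. Both geometries and energies come from OrbMol v2 (a neural network potential).

How high does the barrier lie, then? The calculation arrives at a barrier that comes to 2.0 kcal/mol. The blind forecast of 3.0 kcal/mol for the barrier lies 1.0 kcal/mol over the calculated value. The path was traced from one starting conformer.

What does the whole step come to? The two sides differ by a reaction energy of -23.8 kcal/mol between the separated, relaxed molecules of both sides.

How far do the ring bonds at C9 change? For C4-C9 the three pictures give C4-C9 of length 1.39 Å in the path's first minimum, a C4-C9 distance of 1.41 Å at the saddle and a C4-C9 distance of 1.50 Å at the end of the path. For C9-C5 the optimised structures have C9-C5 of length 1.39 Å in the path's first minimum, a C9-C5 distance of 1.41 Å at the saddle point and a C9-C5 distance of 1.50 Å in the path's last minimum.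

And the new bond? The product has a C9-C8 length of 1.54 Å at the product end, and the saddle point shows C9-C8 at 2.22 Å at the saddle point. The forecast of 2.32 Å for C9-C8 is 0.10 Å longer than the calculated value. The potential aims to copy ωB97M-V in def2-TZVPD. The energy of the separated reactants was raised by four tenths of a kcal/mol, to match DFT on like steps.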